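`C[C:7]([C:3](=[O:1])[OH:8])=[C:6](O)O`

C6-O8 has to be made and C3-O8 has to be broken, and you can find both in the reaction as drawn: `C[C:7]([C:3](=[O:1])[OH:8])=[C:6](O)O>>C[C:7](=[C:3]=[O:1])[C:6](O)(O)[OH:8]`. A class here gathers steps in which the same bonds change; in this step a carbon-oxygen bond forms, a carbon-oxygen bond breaks, a carbon-carbon single bond becomes a double bond and a carbon-carbon double bond becomes a single bond; its fellow members are steps that start from one molecule, from two public data sets, recomputed here. Membership goes by the changing bonds and by which of them share an atom, not by what else the molecule bears; the largest member has 10 non-hydrogen atoms.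

You have five labelled atoms to keep track of: C3, C6, C7, O1 and O8. What are you looking at on the left? A carboxylic acid: C3 carries the carbonyl oxygen O1 and the hydroxy oxygen O8. Its neighbour C7 bears a methyl group and stands in a double bond to C6, and C6 carries two hydroxy groups. Where does O8 go? It leaves C3 with its hydrogen and bonds to C6: C3-O8 breaks and C6-O8 forms. Now look at the carbon chain. C6-C7 drops to a single bond, and C3-C7 rises to a double bond. What do you have on the right? A ketene, with C3 bonded to C7 and O1 alone, and C6 bearing three hydroxy groups. Neither molecule as drawn contains a ring. At the saddle point, four of the five labelled atoms form a ring, and the other labelled atom lies outside it.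

Counted from the minimum at the reactant end of the path: electronic energies, gas phase, geometries from B3LYP-D3(BJ)/def2-SVP throughout. This step's barrier reads 57.2 kcal/mol at B3LYP-D3(BJ)/def2-SVP and 54.5 kcal/mol at ωB97M-V/def2-TZVP, a move by -2.7 kcal/mol. Of its class 302 steps are computed alike: for them that move has a median of +0.7 kcal/mol, and eight of ten lie between -1.5 kcal/mol and +4.4 kcal/mol: this step lies under the lower end of that span. The class moves by +0.7 kcal/mol in the median, by less than its allowance; on a single step the median may help or not; for a next step of this class computed alike, add the class's median to its barrier at B3LYP-D3(BJ)/def2-SVP and allow 3.7 kcal/mol either way for the barrier at ωB97M-V/def2-TZVP: the sum lay that near in eight of ten or more of the steps counted. Left as it stands, this step's 57.2 kcal/mol at B3LYP-D3(BJ)/def2-SVP lies 2.7 kcal/mol from its barrier at ωB97M-V/def2-TZVP; adding the median gives 57.9 kcal/mol and leaves 3.4 kcal/mol: within the allowance; here the barrier at B3LYP-D3(BJ)/def2-SVP taken as it is lies nearer than the sum; the allowance is the longer of the span's two sides from the median, so a step beyond the end nearer the median can still lie within the allowance. This step is one of the 302 steps counted.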